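`O=[S:8]1(=O)[CH2:9][C:1](Br)=[C:7](C(F)(F)F)[CH2:5]1>>O=[S:8]=O.FC(F)(F)[C:7]([C:1](Br)=[CH2:9])=[CH2:5]`

`O=[S:8]1(=O)[CH2:9][C:1](c2cccc(Cl)c2)=[C:7](C(F)(F)F)[CH2:5]1>>O=[S:8]=O.FC(F)(F)[C:7]([C:1](c1cccc(Cl)c1)=[CH2:9])=[CH2:5]`

One class holds both reactions shown: taken from left to right as drawn, either one is a cheletropic loss of sulfur dioxide from a 3-sulfolene to a diene.

Both reactions share one skeleton. Each left-hand side holds a single molecule with a five-membered ring. The ring atoms are S8, C9, C1, C7 and C5; S8 carries two oxygen atoms, C7 carries a trifluoromethyl group, and C1 and C7 are joined by the double bond of the ring. Each right-hand side holds two molecules: sulfur dioxide, made of S8 and its two oxygen atoms, and an open-chain diene with the carbon sequence C9, C1, C7, C5. The bromo member and the 3-chlorophenyl member change the same bonds. C9-S8 breaks and C5-S8 breaks, which opens the ring and leaves S8 bonded to no carbon. C9-C1 rises to a double bond, C7-C5 rises to a double bond, and C1-C7 drops to a single bond. The ring methylene groups at C9 and C5 thus become the two methylene ends of the diene. The one group changed is the substituent on C1: a bromine atom in the bromo member, a 3-chlorophenyl ring in the 3-chlorophenyl member. On both sides of each reaction this group sits directly on C1, an atom whose bonds change. On the left-hand side C1 lies in the ring between C9 and C7, and on the right-hand side it is an inner carbon of the diene. The chlorine of the 3-chlorophenyl ring lies further off, at the meta position relative to the bond to C1.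

The same structures, those optimised in the gas phase, are used in both media; reaction energies are ranked with their signs, the more negative being the lower, and not ranked at 1.0 kcal/mol or less apart; what is compared throughout is the electronic reaction energy at B3LYP-D3(BJ)/def2-SVP; both reaction energies are defined alike: the difference between the separate, relaxed molecules of the two sides, with the left-hand side subtracted. In the gas phase the bromo member shows a reaction energy of 4.4 kcal/mol, the 3-chlorophenyl member one of 7.7 kcal/mol; the bromo member's reaction energy is the lower of the two, by 3.3 kcal/mol. In a conductor-like polarizable continuum model of acetonitrile, 7.7 kcal/mol is computed as the reaction energy of the bromo member, 11.5 kcal/mol as that of the 3-chlorophenyl member; the two differ by 3.8 kcal/mol, with the bromo member the lower. On paper, the 3-chlorophenyl member's reaction forwards and the bromo member's backwards add up to an exchange, whose energy is the 3-chlorophenyl member's reaction energy less the bromo member's. From the gas phase to the conductor-like model of acetonitrile, +3.3 kcal/mol is the shift of the bromo member's reaction energy and +3.8 kcal/mol that of the 3-chlorophenyl member's; the difference was +3.3 kcal/mol and becomes +3.8 kcal/mol: a change of 0.5 kcal/mol. Within the class (365 counted pairs from 285 reactions), signs aside, the median is 3.2 kcal/mol for a reaction energy's shift and 0.5 kcal/mol for a difference's change, and 0.9 kcal/mol bounds the change in eight pairs out of ten; for the 269 pairs that can be ranked in the gas phase, the ranking in the conductor-like model of acetonitrile is the same in 258, reversed in none and too close to call in 11; that count includes this pair. On a further pair from this class, the difference in the gas phase is kept as the estimate in the conductor-like model of acetonitrile, with 0.9 kcal/mol either way covering eight cases out of ten; of the 269 ranked pairs the ranking survives in 258; for a single reaction energy the median shift is 3.2 kcal/mol, two times the difference's 0.5 kcal/mol or more; the 0.9 kcal/mol reflects how the differences scatter, not how accurate the continuum model is. This pair's own difference changes by 0.5 kcal/mol between the two settings, within the rule's 0.9 kcal/mol; the bromo member stays the lower member, in the gas phase and in the conductor-like model of acetonitrile.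

How often such an estimate holds was counted on some computed cases of the class; for further cases it may hold less often.

With the geometries unchanged, a better level, ωB97M-V/def2-TZVP, gives gas-phase reaction energies of +13.7 kcal/mol for the bromo member and +16.2 kcal/mol for the 3-chlorophenyl member.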